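Look first at the ring of atoms in which the bonds change: at the saddle point of this step the reacting atoms form a ring of five. Which five? You can read them off the reaction as drawn: `C1CC[CH:1]=[N+:9]([O-:8])C1.CCC[C:2]#[N:4]>>CCC[C:2]1=[N:4][C@@H:1]2CCCC[N:9]2[O:8]1`. As drawn, from left to right, this step is a 1,3-dipolar cycloaddition of a nitrone to a cyano group. The five are C1, N9 and O8 from the one molecule, and C2 and N4 from the other.

Now go through the drawing atom by atom. What do you see on the left? N9 stands in a six-membered ring and carries the positive formal charge, O8 carries the negative one, and C2 bears a propyl chain. Which bonds are new on the right? Two bonds form, C1-N4 and O8-C2. C1-N9 drops to a single bond. N4-C2 is drawn triple on the left and double on the right. The drawn product has a five-membered ring fused to the six-membered one, and its atoms carry no formal charges.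

The saddle point and the minima on both sides were optimised at B3LYP-D3(BJ)/def2-SVP. Every other level you meet here is a single point on those geometries. So what happens to the barrier of this one saddle point when you change the level? And what happens to the reaction energy?

One convention comes before any number: unless the sentence names something else, read every energy as electronic energy at B3LYP-D3(BJ)/def2-SVP in the gas phase and every barrier as measured from the separated molecules.

Take the shifts in turn. To begin, going from B3LYP-D3(BJ)/def2-SVP to B3LYP/def2-SVP//B3LYP-D3(BJ)/def2-SVP, in electronic energy in the gas phase, raises the barrier, counted from the separated molecules, by 5.6 kcal/mol. Next in line, going from B3LYP-D3(BJ)/def2-SVP to PBE0-D3(BJ)/def2-TZVP//B3LYP-D3(BJ)/def2-SVP, in electronic energy in the gas phase, raises the barrier, counted from the separated molecules, by 1.9 kcal/mol. The last two levels share a functional and differ in basis set. For the first of them, going from B3LYP-D3(BJ)/def2-SVP to ωB97X-D/6-311+G(d,p)//B3LYP-D3(BJ)/def2-SVP, in electronic energy in the gas phase, raises the barrier, counted from the separated molecules, by 5.1 kcal/mol. For the second, going from B3LYP-D3(BJ)/def2-SVP to ωB97X-D/def2-TZVP//B3LYP-D3(BJ)/def2-SVP, in electronic energy in the gas phase, raises the barrier, counted from the separated molecules, by 6.1 kcal/mol.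

Where does that leave the barrier itself? In the same order of levels, with the geometry's own level at the head, on the geometries optimised at B3LYP-D3(BJ)/def2-SVP, the saddle point's and those of the minima on both sides, the barrier in electronic energy above the separated molecules in the gas phase comes to 5.5 kcal/mol at B3LYP-D3(BJ)/def2-SVP, 11.1 kcal/mol at B3LYP/def2-SVP, 7.4 kcal/mol at PBE0-D3(BJ)/def2-TZVP, 10.6 kcal/mol at ωB97X-D/6-311+G(d,p) and 11.6 kcal/mol at ωB97X-D/def2-TZVP.

Now compare the two ends of the step, the separate molecules on the left and the product on the right. What stands between them? The calculation finds a reaction energy that comes to -26.4 kcal/mol between the separate, relaxed molecules of the two sides, in electronic energy at B3LYP-D3(BJ)/def2-SVP in the gas phase. In the same order, next comes a reaction energy that comes to -20.7 kcal/mol between the separate, relaxed molecules of the two sides, in electronic energy at B3LYP/def2-SVP//B3LYP-D3(BJ)/def2-SVP in the gas phase. Then you have a reaction energy that comes to -28.3 kcal/mol between the separate, relaxed molecules of the two sides, in electronic energy at PBE0-D3(BJ)/def2-TZVP//B3LYP-D3(BJ)/def2-SVP in the gas phase. The pair that shares a functional gives a reaction energy that comes to -25.2 kcal/mol between the separate, relaxed molecules of the two sides, in electronic energy at ωB97X-D/6-311+G(d,p)//B3LYP-D3(BJ)/def2-SVP in the gas phase, and then a reaction energy that comes to -24.9 kcal/mol between the separate, relaxed molecules of the two sides, in electronic energy at ωB97X-D/def2-TZVP//B3LYP-D3(BJ)/def2-SVP in the gas phase.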